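`COC(=O)C[N+:8](=[CH2:7])[C-:2](C)[CH:3]=[C:4](C)[CH3:1]`

The bonds to be made and broken here are H1-C7 and H1-C1, as drawn in `COC(=O)C[N+:8](=[CH2:7])[C-:2](C)[CH:3]=[C:4](C)[CH3:1]>>COC(=O)C[N:8]([CH3:7])/[C:2](C)=[CH:3]\[C:4](C)=[CH2:1]`. H1-C7 forms at the methylene carbon C7, and H1-C1 breaks at the methyl carbon C1, which stands on C4.

As drawn, from left to right, this step is a [1,6] shift of hydrogen from a methyl group, cis to the dipole on the far carbon of the vinyl group, to the methylene end of a vinyl azomethine ylide, giving an N-methyl-1-aminodiene.

The drawing asks for changes along the carbon chain as well. C1-C4 rises to a double bond and C3-C2 rises to a double bond. C4-C3 drops to a single bond and N8-C7 drops to a single bond. On the left, N8 carries a formal positive charge and C2 a formal negative one; on the right, both atoms are neutral. A diene now runs from C1 through C4 and C3 to C2, and C7 has become a methyl group on N8. The arm with the ester group on N8 and the methyl groups on C2 and C4 stand unchanged on both sides of the arrow.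

Three questions remain open. How high is the saddle point between these two structures? What becomes of that height when the energy is counted in another kind? And where does the step end?

Take the height. The level is ωB97M-V/def2-TZVP//B3LYP-D3(BJ)/def2-SVP in the gas phase, the energies are given in electronic energy and a barrier is counted from the reactant at its lowest located minimum, unless something else is named. The passage of H1 from C1 to C7 has a barrier that comes to 7.8 kcal/mol above the reactant at its lowest located minimum, in electronic energy at ωB97M-V/def2-TZVP//B3LYP-D3(BJ)/def2-SVP in the gas phase.

What happens to that figure once the vibrations of the molecule are counted? With zero-point energy, the step has a barrier that comes to 5.8 kcal/mol above the reactant at its lowest located minimum, in electronic energy with zero-point energy at ωB97M-V/def2-TZVP//B3LYP-D3(BJ)/def2-SVP in the gas phase. The next kind is enthalpy, and here the calculation finds a barrier that comes to 5.1 kcal/mol above the reactant at its lowest located minimum, in enthalpy at ωB97M-V/def2-TZVP//B3LYP-D3(BJ)/def2-SVP in the gas phase.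

Which figure enters the rate of the step? That figure is the height of activation with heat and disorder both weighed at a given temperature, the height that enters the rate constant of a step. The harmonic treatment places the step at a barrier that comes to 7.1 kcal/mol above the reactant at its lowest located minimum, in free energy (harmonic, 1 atm) at ωB97M-V/def2-TZVP//B3LYP-D3(BJ)/def2-SVP in the gas phase. With the low modes treated after Grimme, the step has a barrier that comes to 6.6 kcal/mol above the reactant at its lowest located minimum, in free energy (low modes after Grimme, 1 atm) at ωB97M-V/def2-TZVP//B3LYP-D3(BJ)/def2-SVP in the gas phase.

One choice is left, the standard state. The harmonic treatment, taken at the other standard state, comes to a barrier that comes to 7.1 kcal/mol above the reactant at its lowest located minimum, in free energy (harmonic, 1 M) at ωB97M-V/def2-TZVP//B3LYP-D3(BJ)/def2-SVP in the gas phase. The treatment after Grimme, taken there too, comes to a barrier that comes to 6.6 kcal/mol above the reactant at its lowest located minimum, in free energy (low modes after Grimme, 1 M) at ωB97M-V/def2-TZVP//B3LYP-D3(BJ)/def2-SVP in the gas phase.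

Where does the step lead, once the diene stands complete?

The step has a reaction energy that comes to -26.2 kcal/mol between the minima at the two ends of the path, in electronic energy at B3LYP-D3(BJ)/def2-SVP in the gas phase.

The path has a reaction energy that comes to -31.6 kcal/mol between the minima at the two ends of the path, in electronic energy at ωB97M-V/def2-TZVP//B3LYP-D3(BJ)/def2-SVP in the gas phase.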